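Question: which bonds must be made, and which must lose bond order, in `[CH:2]#[N+:7][NH-:3].CC(=O)N(C)[CH:5]=[CH2:1]>>CC(=O)N(C)[C@H:5]1[NH:3][N:7]=[CH:2][CH2:1]1`? The step drawn here, read from left to right, is a 1,3-dipolar cycloaddition of a nitrile imine to an alkene. Two bonds form: C2-C1 joins the carbon end of the nitrile imine to the methylene end of the alkene, and N3-C5 joins its nitrogen end to the alkene carbon that bears the amide nitrogen. C2-N7 drops from a triple to a double bond, and C1-C5 drops to a single bond. The nitrile imine is a chain of C2, N7 and N3: C2 is a terminal carbon with one hydrogen, N7 bears the positive formal charge, and N3, with one hydrogen, bears the negative one. In the alkene, C1 is the terminal methylene, and C5 carries one hydrogen and an amide nitrogen, which also bears a methyl group and an acetyl group. The product has no formal charges and contains a five-membered ring of C5, N3, N7, C2 and C1. C5 is a stereocentre there, drawn as one enantiomer. Every structure stays as optimised in the gas phase; a solvent model changes the energy alone; as its zero a barrier has the separated molecules; the barriers told here are electronic energies, all at B3LYP-D3(BJ)/def2-SVP. The barrier of this step is 2.6 kcal/mol in the gas phase, 5.8 kcal/mol in a conductor-like polarizable continuum model of acetonitrile: a change of +3.2 kcal/mol. In the class as counted, 217 steps, the barrier shifts by a median of +2.2 kcal/mol, in eight of ten steps by +1.4 kcal/mol to +3.0 kcal/mol; this step, itself counted, lies above that span. With a further step of the class in view, the barrier in the gas phase plus 2.2 kcal/mol serves as the estimate of the one in the conductor-like model of acetonitrile, in most cases within 0.8 kcal/mol, the span's greatest distance from the median; the margin tells how well the one medium's barrier can stand in for the other's, nothing on the continuum model's accuracy. Taking this step as the case, 2.6 kcal/mol plus 2.2 kcal/mol is 4.8 kcal/mol; computed in the conductor-like model of acetonitrile, the barrier is 5.8 kcal/mol; the gap, 1.0 kcal/mol, lies outside the margin; with nothing added the gap would be 3.2 kcal/mol.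

How often such an estimate holds was counted on some computed cases of the class; for further cases it may hold less often.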